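Two bonds have to be made in `[CH2:1]=[N+:8]=[N-:3].CCS(=O)(=O)[C:5]#[N:9]>>CCS(=O)(=O)[C:5]1=[N:9][N:3]=[N:8][CH2:1]1`: C1-C5, from the methylene carbon of the diazo compound to the nitrile carbon, and N3-N9, from the terminal nitrogen of the diazo compound to the nitrile nitrogen. As drawn, from left to right, this step is a 1,3-dipolar cycloaddition of a diazo compound to a nitrile.

The left side holds two molecules. Diazomethane is a chain of three heavy atoms: the methylene carbon C1, which bears two hydrogens, is double-bonded to N8, and N8 is double-bonded to the terminal N3. N8 carries the formal positive charge and N3 the formal negative charge. Ethanesulfonyl cyanide has its cyano group on sulfur: C5 is bonded to the sulfur of the ethylsulfonyl group and by a triple bond to N9, which bears no substituent. The right side holds one molecule, a ring of five atoms, running C1, C5, N9, N3, N8, with the ethylsulfonyl group on C5 and two hydrogens on C1. This ring carries no formal charges. No pair of atoms bonded on the left side comes apart. C1-N8 drops to a single bond. C5-N9 is a double bond in the ring.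

The geometries come from B3LYP-D3(BJ)/def2-SVP and stay the same at both levels; electronic energies in the gas phase are used throughout; reaction energies are differences between the separate, relaxed molecules of the two sides. The reaction energy of this step is -22.9 kcal/mol at B3LYP-D3(BJ)/def2-SVP, -18.6 kcal/mol at B3LYP-D3(BJ)/def2-TZVP: a shift of +4.3 kcal/mol. Among the 63 steps counted for this class, the shift has a median of +4.6 kcal/mol, eight of ten from +3.6 kcal/mol to +6.5 kcal/mol; this step, one of those counted, lies inside that span. With a further step of this class in hand, the estimate of the reaction energy at B3LYP-D3(BJ)/def2-TZVP is the value at B3LYP-D3(BJ)/def2-SVP plus 4.6 kcal/mol, with a margin of 1.9 kcal/mol, that span's farthest reach from its median; it is the shift's spread that the margin measures: how near either level comes to the true value is another matter. For this step the rule yields -22.9 kcal/mol plus 4.6 kcal/mol, that is -18.3 kcal/mol; at B3LYP-D3(BJ)/def2-TZVP the calculation gives -18.6 kcal/mol, 0.3 kcal/mol away, inside the margin.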